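What is made and lost between the two sides of this step, and where does the step stand in its class? On the left, the alkene `COC[CH:7]=[CH2:8]` has C7 bearing one hydrogen and a methoxymethyl group, and C8 is a bare methylene end; its partner, nitrous oxide `[N-:3]=[N+:6]=[O:2]`, is a chain of three atoms with O2 at one end, N3 at the other and N6 in the middle, where N6 is formally positive and N3 formally negative. The right side holds one molecule, `COC[C@@H:7]1[O:2][N:6]=[N:3][CH2:8]1`. The step drawn here, read from left to right, is a 1,3-dipolar cycloaddition of nitrous oxide to an alkene. On the product side, O2-C7 forms and N3-C8 forms. These new bonds close a ring of five atoms: O2, N6, N3, C8 and C7. C7-C8 drops to a single bond, and O2-N6 drops to a single bond. The formal charges on N3 and N6 are gone. In the product, C7 is a stereocentre, drawn as one configuration, and C8 is a ring methylene between C7 and N3. Electronic energies in the gas phase are used throughout; one set of geometries, optimised at B3LYP-D3(BJ)/def2-SVP, serves both levels; reaction energies are differences between the separate, relaxed molecules of the two sides. This step's reaction energy reads -10.0 kcal/mol at B3LYP-D3(BJ)/def2-SVP and -14.3 kcal/mol at ωB97M-V/def2-TZVP: a shift of -4.3 kcal/mol. In this class, with 152 steps counted, the median shift is -5.0 kcal/mol, with eight of ten between -6.2 kcal/mol and -3.9 kcal/mol; this step, one of those counted, lies inside that span. As to a further step of the class, its reaction energy at B3LYP-D3(BJ)/def2-SVP less 5.0 kcal/mol stands for the one at ωB97M-V/def2-TZVP, with a margin of 1.2 kcal/mol, that span's farthest reach from its median; the margin is on the shift between the two levels alone, not on how accurate either level is. On this step: -10.0 kcal/mol less 5.0 kcal/mol gives -15.0 kcal/mol; the calculation at ωB97M-V/def2-TZVP has -14.3 kcal/mol, 0.7 kcal/mol away, inside the margin.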